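`C/[N:5]=[CH:8]\[C@@:1](C)(O)[NH2:6]`

Three bonds carry this rearrangement: N6-C8 forms, C1-N5 forms, and C1-N6 breaks. The labelled equation is `C/[N:5]=[CH:8]\[C@@:1](C)(O)[NH2:6]>>C[N:5]1[C@H:8]([NH2:6])[C@:1]1(C)O`. In the reactant `C/[N:5]=[CH:8]\[C@:1](C)([NH2:6])O` the amino nitrogen N6 is bonded to C1, the carbon that also bears a methyl group and a hydroxyl group. C1 is joined to the imine carbon C8, and C8 is doubly bonded to N5, which carries a methyl group of its own. In the product `C[N:5]1[C@H:8]([NH2:6])[C@:1]1(C)O` the amino group stands on C8, and N5 is bonded to both C8 and C1, so that a three-membered ring of N5, C8 and C1 has closed. C8-N5 drops to a single bond in the drawn structures.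

The amino group thus changes its carbon while the imine nitrogen takes the place that it vacates. At the saddle point the reacting atoms form a ring of four atoms: C1, N6, C8 and N5. All stationary points of the path, namely the saddle point and the minima on both sides, were optimised at one level, and each further level enters as a single point on those structures.

What remains open is a matter of numbers. How high is the barrier of such an exchange at the level of the geometries? What do the other two levels give for the same saddle point, and by how much does each differ from the first? What does the ring closure cost between the two minima?

On conventions, the level is B3LYP-D3(BJ)/def2-SVP in the gas phase and the energies are given in electronic energy, unless something else is named; a barrier is counted from the minimum at the reactant end of the path. For the climb to the saddle point the calculation finds a barrier in electronic energy above the minimum at the reactant end of the path at B3LYP-D3(BJ)/def2-SVP in the gas phase that comes to 66.2 kcal/mol. Across the whole step it yields a reaction energy of 8.7 kcal/mol in electronic energy between the minima at the two ends of the path at B3LYP-D3(BJ)/def2-SVP in the gas phase.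

The next level to consider returns a barrier in electronic energy above the minimum at the reactant end of the path at M06-2X/def2-TZVP//B3LYP-D3(BJ)/def2-SVP in the gas phase that comes to 69.1 kcal/mol. Stated as a difference, in electronic energy in the gas phase, the change from B3LYP-D3(BJ)/def2-SVP to M06-2X/def2-TZVP//B3LYP-D3(BJ)/def2-SVP raises the barrier, counted from the minimum at the reactant end of the path, by 3.0 kcal/mol. The two minima are then separated by a reaction energy of 7.0 kcal/mol in electronic energy between the minima at the two ends of the path at M06-2X/def2-TZVP//B3LYP-D3(BJ)/def2-SVP in the gas phase.

The third level assigns the step a barrier in electronic energy above the minimum at the reactant end of the path at ωB97M-V/def2-TZVP//B3LYP-D3(BJ)/def2-SVP in the gas phase that comes to 67.5 kcal/mol. Its result for the two ends of the path is a reaction energy of 8.8 kcal/mol in electronic energy between the minima at the two ends of the path at ωB97M-V/def2-TZVP//B3LYP-D3(BJ)/def2-SVP in the gas phase. Against the level of the geometries, in electronic energy in the gas phase, the change from B3LYP-D3(BJ)/def2-SVP to ωB97M-V/def2-TZVP//B3LYP-D3(BJ)/def2-SVP raises the barrier, counted from the minimum at the reactant end of the path, by 1.4 kcal/mol.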